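`O=c1o[cH:7][cH:8][cH:5][cH:3]1.c1cc([CH:2]=[CH2:9])ccn1>>O=C1O[C@H:7]2[CH:8]=[CH:5][C@@H:3]1[CH2:9][C@H:2]2c1ccncc1`

`O=c1o[cH:7][cH:8][cH:5][cH:3]1.C1CC1[CH:2]=[CH2:9]>>O=C1O[C@H:7]2[CH:8]=[CH:5][C@@H:3]1[CH2:9][C@H:2]2C1CC1`

Read from left to right, both reactions drawn here are of one class: each is a Diels-Alder reaction of a 2-pyrone with an alkene.

In both the 4-pyridyl member and the cyclopropyl member, the pyrone is the same molecule, `O=c1o[cH:7][cH:8][cH:5][cH:3]1`. Its ring holds five carbons and one oxygen, with a carbonyl group on the carbon beside the ring oxygen. Going round the ring from that oxygen, the atoms run C7, C8, C5, C3, and C3 is bonded back to the carbonyl carbon. The alkene partner also shares one frame in both members: a methylene end, C9, double-bonded to C2, which carries one hydrogen and one substituent.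

Two bonds form in each reaction, C3-C9 and C7-C2, and no bond is drawn as breaking. In the same step, C5-C8 rises to a double bond, and C3-C5, C8-C7 and C9-C2 each drops to a single bond.

The one group that is changed stands directly on C2, an atom that gains a bond. In the 4-pyridyl member it is a six-membered aromatic ring containing one nitrogen, joined through the carbon across the ring from that nitrogen. In the cyclopropyl member it is a three-membered carbon ring, joined through one of its carbons.

Each product is a bridged bicyclic lactone. Its carbocycle has six members and one double bond. The ester unit, made up of the carbonyl carbon and the ring oxygen, spans C3 and C7, and the changed group remains on C2, next to C7.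

Which barrier is the lower is said only for gaps over 1.0 kcal/mol; the barriers are given at B3LYP-D3(BJ)/def2-SVP, in the gas phase, all of them; the zero of both barriers is the separated molecules; both kinds of energy rest on the geometries computed at B3LYP-D3(BJ)/def2-SVP, and the harmonic frequencies are computed there too; the zero-point-corrected energy is the electronic energy plus the zero-point energy of the harmonic vibrations.

For the 4-pyridyl member the barrier in electronic energy is 14.9 kcal/mol, for the cyclopropyl member it is 17.6 kcal/mol, a gap of 2.7 kcal/mol with the 4-pyridyl member as the lower.

In the zero-point-corrected energy the barrier is 16.5 kcal/mol for the 4-pyridyl member and 19.1 kcal/mol for the cyclopropyl member; the 4-pyridyl member's is the lower by 2.6 kcal/mol.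

With the change of the kind of energy the 4-pyridyl member's barrier moves by +1.6 kcal/mol and the cyclopropyl member's by +1.5 kcal/mol; taken as the cyclopropyl member's barrier less the 4-pyridyl member's, the gap is +2.7 kcal/mol in electronic energy and +2.6 kcal/mol in the zero-point-corrected energy, a move of 0.1 kcal/mol.

With 178 pairs of 125 reactions of this class counted, a single barrier moves by a median of 1.5 kcal/mol, the gap of a pair by a median of 0.1 kcal/mol, signs left aside; eight of ten gaps stay within 0.2 kcal/mol; among the 128 pairs with a called gap in electronic energy the order is the same in the zero-point-corrected energy for 126, the other way round for none and too close to call for 2; this pair is one of those counted.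

With a further pair of the class in view, take the gap in electronic energy as the estimate of the gap in the zero-point-corrected energy, usually to within 0.2 kcal/mol; a single barrier is another matter: its median move, 1.5 kcal/mol, is at least twice the gap's, 0.1 kcal/mol; these numbers are on the change of the kind of energy alone, not on how true the harmonic treatment is.

Here the gap moves by 0.1 kcal/mol, which is within the allowance of 0.2 kcal/mol; the order of the two holds, with the 4-pyridyl member the lower in electronic energy as in the zero-point-corrected energy.

How often such an estimate holds was counted on some computed cases of the class; for further cases it may hold less often.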